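Question: for the fragmentation `CC[C@@H:4]1[O:8][CH2:1][CH2:6][CH2:2]1>>CC[CH2:4][CH:2]=[CH2:6].[O:8]=[CH2:1]`, describe the step from its structures and state how the barrier differs between the levels applied to it.

The reactant `CC[C@H:4]1[CH2:2][CH2:6][CH2:1][O:8]1` is a saturated ring of five atoms, four carbons and one oxygen. C4 carries the ethyl group and is bonded to the ring oxygen O8 and to C2. C2 is a methylene carbon, and H2 is one of its hydrogens. C6 is the next methylene carbon, and C1 is the methylene carbon bonded to O8. The products are the alkene `C=CCCC` and the carbonyl compound `C=O`.

Reading the two sides against each other gives the bond changes. C4-O8 breaks and C6-C1 breaks, so the O8 and C1 atoms leave as one fragment. In that fragment C1-O8 rises to a double bond. H2 changes its carbon: C2-H2 breaks and C4-H2 forms. In the hydrocarbon fragment C2-C6 rises to a double bond, and C4 becomes a methylene carbon between the ethyl group and the vinyl group. At the saddle point the reacting atoms form a ring of six atoms: C4, O8, C1, C6, C2 and H2.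

The saddle point and the minima on both sides of it were optimised at B3LYP-D3(BJ)/def2-SVP in the gas phase; every other level enters as a single point on those geometries. Two questions are open. How high is the barrier of this step? What does the change to each of the other levels do to that number?

On the convention, what follows is electronic energy at B3LYP-D3(BJ)/def2-SVP in the gas phase wherever nothing else is named, with each barrier counted from the minimum at the reactant end of the path.

The shifts come before the barriers, beginning with the level that keeps the basis set of the geometry. In electronic energy in the gas phase, the change from B3LYP-D3(BJ)/def2-SVP to B3LYP/def2-SVP//B3LYP-D3(BJ)/def2-SVP moves the barrier, counted from the minimum at the reactant end of the path, by 0.1 kcal/mol, which counts as about the same. Next is the second functional with its own basis set: in electronic energy in the gas phase, the change from B3LYP-D3(BJ)/def2-SVP to M06-2X/def2-TZVP//B3LYP-D3(BJ)/def2-SVP raises the barrier, counted from the minimum at the reactant end of the path, by 3.4 kcal/mol. For the third, in electronic energy in the gas phase, the change from B3LYP-D3(BJ)/def2-SVP to ωB97M-V/def2-TZVP//B3LYP-D3(BJ)/def2-SVP raises the barrier, counted from the minimum at the reactant end of the path, by 3.5 kcal/mol.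

The barriers themselves are taken in the same order of levels: on the geometries optimised at B3LYP-D3(BJ)/def2-SVP, the saddle point's and those of the minima on both sides, the barrier in electronic energy above the minimum at the reactant end of the path in the gas phase comes to 89.0 kcal/mol at B3LYP-D3(BJ)/def2-SVP, 89.1 kcal/mol at B3LYP/def2-SVP, 92.4 kcal/mol at M06-2X/def2-TZVP and 92.5 kcal/mol at ωB97M-V/def2-TZVP.

The reaction energies belong to the same geometries. At the geometry's own level the fragmentation has a reaction energy in electronic energy between the minima at the two ends of the path at B3LYP-D3(BJ)/def2-SVP in the gas phase that comes to 29.0 kcal/mol. The single points then yield a reaction energy in electronic energy between the minima at the two ends of the path at B3LYP/def2-SVP//B3LYP-D3(BJ)/def2-SVP in the gas phase that comes to 28.8 kcal/mol. The next level in the order has a reaction energy in electronic energy between the minima at the two ends of the path at M06-2X/def2-TZVP//B3LYP-D3(BJ)/def2-SVP in the gas phase that comes to 31.1 kcal/mol. The remaining level assigns the step a reaction energy in electronic energy between the minima at the two ends of the path at ωB97M-V/def2-TZVP//B3LYP-D3(BJ)/def2-SVP in the gas phase that comes to 30.9 kcal/mol.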